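The groups at the reacting atoms can be read directly from the reaction as drawn, `CC[C:6](C)=[N+:5]=[N-:7].CC(=O)[C:3]#[CH:8]>>CC[C@@:6]1(C)[N:5]=[N:7][C:3](C(C)=O)=[CH:8]1`. In the diazo compound `CC[C:6](C)=[N+:5]=[N-:7]`, the diazo group stands on C6, and C6 also bears an ethyl group and a methyl group but no hydrogen atom. C6 is joined by a double bond to N5, which carries the formal positive charge. N5 is joined by a double bond to the end atom N7, which carries the formal negative charge. Neither nitrogen atom bears a substituent. The alkyne `[CH:8]#[C:3]C(C)=O` has its triple bond between C3 and C8. C8 is the end of the chain and bears one hydrogen atom. C3 bears an acetyl group, whose carbonyl carbon stands directly next to C3 and holds the oxygen atom and a methyl group. The three reacting carbon atoms thus differ as drawn: C6 has two alkyl groups, C3 an acyl group and C8 a hydrogen atom.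

As drawn, from left to right, this step is a 1,3-dipolar cycloaddition of a diazo compound to an alkyne.

Two bonds form. The new bond C6-C8 links the carbon of the diazo group to the hydrogen-bearing end of the alkyne. The new bond N7-C3 links the end nitrogen to the alkyne carbon that bears the acetyl group. C6-N5 drops to a single bond. C8-C3 is a triple bond in the alkyne and a double bond in the product. N5-N7 is drawn as a double bond on both sides of the arrow. No atom leaves: both nitrogen atoms and the acetyl group are still present in the product `CC[C@:6]1(C)[CH:8]=[C:3](C(C)=O)[N:7]=[N:5]1`, and that structure has no formal charges. The product is a ring of five atoms, running C6, N5, N7, C3, C8 and back to C6, with its two double bonds at N5-N7 and C8-C3. C6 is now a ring carbon with four different neighbours: the ethyl group, the methyl group, N5 and C8. Its configuration is drawn as one specific form. The acetyl group stands on the ring carbon C3, next to N7, and the hydrogen atom stands on C8, next to C6.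

At B3LYP-D3(BJ)/def2-SVP in the gas phase: electronic energies, counted from the complex of the two partners; a bond's progress is the share made of its change in Wiberg bond order between the path's two ends. This step's barrier is 8.9 kcal/mol and its reaction energy -53.4 kcal/mol. The saddle point in numbers: C6-C8 2.15 Å (bond order 0.33) and N7-C3 2.57 Å (bond order 0.15). At the saddle point the two forming bonds have come 23% of their way on the mean; its class, 233 steps computed alike, has a median of 27%, with eight of ten from 23% to 30%: this step lies at the lower edge of that span. Up to a reaction energy of -44.0 kcal/mol, their median, these steps make up the more downhill half, with saddle points at a median of 25%; the other half at 28%: in this class the bonds have come less far at the saddle points of the more downhill steps; this step is of the more downhill half. Three classes, computed alike and ordered by their median reaction energies, each with that median and, behind it, the median of how far the bonds have come at its saddle points: this step's own class, 233 steps: -44.0 kcal/mol, 27%; 614 steps of the kind a hetero-Diels-Alder reaction of a diene with a heterodienophile: -15.4 kcal/mol, 43%; 210 steps of the kind a Diels-Alder reaction of an azine with an alkene: -7.0 kcal/mol, 42%. At the more reliable ωB97M-V/def2-TZVP the median reaction energy for the Diels-Alder reaction of an azine with an alkene would be about -13 kcal/mol in place of -7.0 kcal/mol.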